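Can you walk me through this step, bond by bond: `N#CC[C:6](CC#N)=[O+:9][O-:1].Fc1c(F)c(F)c(C[OH:4])c(F)c1F>>N#CC[C:6](CC#N)([O:9][OH:1])[O:4]Cc1c(F)c(F)c(F)c(F)c1F`?

Start with the bonds named by their labels: C6-O4 forms, O1-H4 forms, O4-H4 breaks, and C6-O9 drops to a single bond. As drawn, from left to right, this step is an addition of the O-H bond of a single water or alcohol molecule across a carbonyl oxide, computed in the gas phase. Partner A is `N#CC[C:6](CC#N)=[O+:9][O-:1]`, which bears O1, C6 and O9, and partner B is `[OH:4]Cc1c(F)c(F)c(F)c(F)c1F`, which bears H4 and O4.

Now look at what sits around those atoms. In partner A, C6 is double-bonded to O9, O1 is the end atom of the chain, and C6 also carries two methylene arms, each ending in a cyano group. In partner B, O4 carries H4 and a methylene group tied to a benzene ring with five fluorines. In the product, O4 sits on C6, and the former H4 sits on O1.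

That leaves some questions for us. What do the reacting bonds look like at the transition state, and how far has each one come? Which partner gives electrons to which? What does it cost to bend the two molecules into shape? How high is the climb, and where does the step end?

Take the geometry now. The optimised saddle point has lengths of 2.02 Å for C6-O4 and 1.47 Å for O1-H4 and 1.07 Å for O4-H4 at the transition state. H4 begins the path with O4-H4 measuring 0.99 Å at the reactant end of the path, and the path closes with O1-H4 measuring 0.98 Å at the product end of the path and C6-O4 measuring 1.40 Å.

Lengths alone leave the progress of each bond open, and bond orders speak to that. By bond order is meant the Wiberg bond order in the IAO basis, by charge the IAO charge, at B3LYP-D3(BJ)/def2-SVP. The saddle point carries a bond order of 0.32 for C6-O4 at the transition state, a bond order of 0.27 for O1-H4 and a bond order of 0.61 for O4-H4. C6-O4 has covered 33% of the way to its product bond order. O1-H4 has covered 21% of the way to its product bond order, and O4-H4 has covered 20% of the way to its product bond order.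

What about the two bonds to the hydrogen? O1-H4 and O4-H4 are about equally far along at the transition state, and along the path O1-H4 and O4-H4 change together. Along the path the bonds change in one stage.

Where between the two ends does the saddle point lie? On average the three forming and breaking bonds stand at 25% of their change in bond order at the transition state, and this is an early transition state.

Next, the direction of electron flow. Partner B has given up 0.08 e of charge at the transition state, and partner A has taken up 0.08 e of charge at the transition state. The frontier orbitals give a second view of the two partners: the gap from the HOMO of partner B to the LUMO of partner A at B3LYP-D3(BJ)/def2-SVP, 4.3 eV, is smaller than the gap from the HOMO of partner A to the LUMO of partner B at B3LYP-D3(BJ)/def2-SVP, 6.2 eV.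

Energies come in at this point. Here the level is ωB97M-V/def2-TZVP//B3LYP-D3(BJ)/def2-SVP in the gas phase, energies are told in free energy (harmonic, 1 atm) and a barrier is measured from the separated molecules, save where something else is named. What does the bending cost each partner? In the calculation, the electronic distortion energy of partner A at B3LYP-D3(BJ)/def2-SVP in the gas phase, 18.3 kcal/mol, is larger than that of partner B, 7.7 kcal/mol. Against that cost stands an electronic interaction energy of -36.9 kcal/mol between the two distorted partners at the transition state at B3LYP-D3(BJ)/def2-SVP in the gas phase.

How high is the climb, then? The calculation gives an 8.2 kcal/mol barrier above the separated molecules, in free energy (harmonic, 1 atm) at ωB97M-V/def2-TZVP//B3LYP-D3(BJ)/def2-SVP in the gas phase.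

And where does the step end? The product side comes with a reaction energy that comes to -37.1 kcal/mol between the separate, relaxed molecules of the two sides, in free energy (harmonic, 1 atm) at ωB97M-V/def2-TZVP//B3LYP-D3(BJ)/def2-SVP in the gas phase.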